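Both reactions start from the same alkyne, `C[C:3]#[C:2]c1ccco1`, with a furan ring on C2 and a methyl group on C3, and both join it to an azide through the same pair of new bonds. The ethyl reaction, as drawn, is `CC[N:4]=[N+:9]=[N-:5].C[C:3]#[C:2]c1ccco1>>CC[n:4]1[n:9][n:5][c:3](C)[c:2]1-c1ccco1`, and the vinyl reaction is `C=C[N:4]=[N+:9]=[N-:5].C[C:3]#[C:2]c1ccco1>>C=C[n:4]1[n:9][n:5][c:3](C)[c:2]1-c1ccco1`. In each, N4-C2 forms, N5-C3 forms, and a ring of five atoms closes, holding N4, N9, N5, C3 and C2.

One thing differs: the group on N4, ethyl in `CC[N:4]=[N+:9]=[N-:5]` and vinyl in `C=C[N:4]=[N+:9]=[N-:5]`. N4 is one of the atoms that takes on a new bond, and the change sits directly on it. What has to be known? Does a group on that atom shift the barrier at all? What happens at N4-C2, and at N5-C3 on the other end of the azide? Where does each reaction end?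

The barrier has to be settled first. The setting, unless another is named: electronic energy, ωB97M-V/def2-TZVP//B3LYP-D3(BJ)/def2-SVP, the gas phase, with a barrier measured from the separated molecules. In the calculation, from the vinyl member to the ethyl member the barrier in electronic energy above the separated molecules at ωB97M-V/def2-TZVP//B3LYP-D3(BJ)/def2-SVP in the gas phase goes down by 1.5 kcal/mol, from 21.1 kcal/mol to 19.6 kcal/mol.

A barrier is one number, though, and each transition state needs its own look. Bond orders are Wiberg bond orders in the IAO basis and charges are IAO charges, at B3LYP-D3(BJ)/def2-SVP. The group stands on N4. The inquiry opens at N4-C2: how far has it come beside N5-C3 in the vinyl member? At the transition state of the vinyl member, N5-C3 and N4-C2 are about equally far along. And in the ethyl member? N5-C3 and N4-C2 are about equally far along at the transition state of the ethyl member. Where on the path do the two saddle points stand? The transition state is early in both members. Is there any difference in the progress of the bonds when the members are set side by side? The two members are about the same in the share of its change in bond order that N4-C2 has made, the share of its change in bond order that N5-C3 has made and the charge on C3, all at the transition state.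

The next thing to check is the reacting atoms themselves, beginning with the atom that carries the group. The charge on N4 at the transition state of the ethyl member, -0.20 e, is more negative than that at the transition state of the vinyl member, -0.17 e. At the other end of the azide, the optimised structures show N5 with a charge of -0.18 e at the transition state of the ethyl member, beside N5 with a charge of -0.16 e at the transition state of the vinyl member. The partner of N4 in the new bond shows up as C2 with a charge of -0.06 e at the transition state of the ethyl member, beside C2 with a charge of -0.04 e at the transition state of the vinyl member.

Where does each step end, once the ring has closed? The reaction energy in electronic energy between the separate, relaxed molecules of the two sides at ωB97M-V/def2-TZVP//B3LYP-D3(BJ)/def2-SVP in the gas phase for the ethyl member, -74.8 kcal/mol, is lower than that for the vinyl member, -70.0 kcal/mol.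

One check remains: is the gap in the barriers tied to the method? The barrier in electronic energy above the separated molecules at B3LYP-D3(BJ)/def2-SVP in the gas phase for the vinyl member, 14.4 kcal/mol, and that for the ethyl member, 13.5 kcal/mol, are about the same.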